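At the reactant end of the path stands `C/[C:2](N)=[N:8]\[NH:5][C:7](=O)O`, an open chain. C2 carries a methyl group and an amino group and is joined by a double bond to N8. N8 is bonded to N5, which bears one hydrogen and the carboxyl carbon C7. The product `C[C@:2]1(N)[N:8]([C:7](=O)O)[NH:5]1` holds the same atoms in a three-membered ring made of C2, N8 and N5, and the carboxyl group now stands on N8.

Reading the two drawings against each other gives the list of changes. N5-C2 forms and so closes the ring. C7-N8 forms, which places the carboxyl group on its new nitrogen. N5-C7 breaks, which releases that group from its old nitrogen. C2-N8 drops to a single bond. The four reacting atoms C2, N8, N5 and C7 make up a ring of four atoms at the transition state. The whole event is therefore a ring closure joined to the shift of a carboxyl group between neighbouring nitrogen atoms.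

Three questions remain open once the drawings have been read. Does the ring closure run alongside the shift of the carboxyl group, or does one of them go in front? Where on the path does the transition state lie? How high is the barrier?

Some conventions are needed to follow the path: by bond order is meant the Wiberg bond order in the IAO basis, by charge the IAO charge. For the energies, the level is B3LYP-D3(BJ)/def2-SVP in the gas phase and the energies are given in electronic energy, unless something else is named; a barrier is counted from the minimum at the reactant end of the path.

The place to look in the opening part of the stretch is the distance between N5 and C2, set beside the two contacts of the carboxyl carbon. The calculation finds that 25% into the stretch of the path in which the bonds change, the electronic energy at B3LYP-D3(BJ)/def2-SVP in the gas phase stands at 63.1 kcal/mol above the minimum at the reactant end of the path; N5-C2 is 1.87 Å long (bond order 0.28), C7-N8 is 2.24 Å long (0.08), N5-C7 is 1.40 Å long (1.00).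

The question of sequence can now be put to the ring closure and the arrival of the carboxyl group on N8. Here along the path C7-N8 lags behind N5-C2. For the ring closure and the departure of that group from N5, along the path N5-C2 changes before N5-C7.

Next comes the position of the saddle point. In the computed path, the transition state comes at 64% of the stretch of the path in which the bonds change. Its height comes out as a barrier of 78.2 kcal/mol in electronic energy above the minimum at the reactant end of the path at B3LYP-D3(BJ)/def2-SVP in the gas phase. A single-point energy on the same geometries yields a barrier of 72.6 kcal/mol in electronic energy above the minimum at the reactant end of the path at ωB97M-V/def2-TZVP//B3LYP-D3(BJ)/def2-SVP in the gas phase.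

What is left to inspect is the product end. The points of interest there are the two bonds that N8 and N5 have made and the remaining contact between N5 and the carboxyl carbon. At that end, 99% into the stretch of the path in which the bonds change, the electronic energy at B3LYP-D3(BJ)/def2-SVP in the gas phase stands at 53.1 kcal/mol above the minimum at the reactant end of the path; N5-C2 is 1.45 Å long (bond order 0.92), C7-N8 is 1.44 Å long (0.95), N5-C7 is 2.02 Å long (0.11).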